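Problem: for the fragmentation `C[C:3](C)([CH:7]=[O:4])[C:2](O)=[CH2:6]>>C[C:3](C)=[CH:7][OH:4].O[C:2]#[CH:6]`, how high is the barrier above the reactant, and where does the saddle point stand between reactant and products? The RGD1 data set reports no path followed from this saddle point at a DFT level; it assigned the saddle point to this reaction with a trained classifier. The saddle point and the energies are the set's: electronic energies at B3LYP-D3/TZVP in the gas phase, each side as the set optimised it, each molecule on its own. Ours, at B3LYP-D3(BJ)/def2-SVP on the set's geometries, are the bond orders (Wiberg, IAO basis) and the IAO charges.

Solution. The drawn structures name the changes. The reactant `[CH2:6]=[C:2](O)[C:3](C)(C)[CH:7]=[O:4]` holds an aldehyde group at C7 and an enol carbon C2, both attached to the quaternary carbon C3. Between reactant and products O4-H6 forms, H6-C6 breaks and C3-C2 breaks. In the drawn products C3-C7 rises to a double bond, C2-C6 rises to a triple bond and C7-O4 drops to a single bond. The products are `C[C:3](C)=[CH:7][OH:4]` and `[CH:6]#[C:2]O`. The reacting atoms O4, C7, C3, C2, C6 and H6 form a ring of six at the transition state.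

The forecaster reasoned that both products should be costly, since an enol would replace an aldehyde and a carbon-carbon single bond would be lost. It reasoned that the barrier should exceed that cost, because the hydrogen would be strongly bound to its vinylic carbon. The forecaster thought the methyl groups and the hydroxyl group would trim the barrier only slightly. For the geometry the forecaster expected a product-like saddle point, with the hydrogen closer to oxygen and stretched away from carbon.

For the cost of the products the calculation finds a reaction energy of 56.2 kcal/mol. The climb itself comes out as a 73.5 kcal/mol barrier above the reactant. On this height: the blind forecast of 70.0 kcal/mol for the barrier came out 3.5 kcal/mol too low. The back reaction has a 17.2 kcal/mol reverse barrier above the separate products.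

How far has each bond come? The optimised saddle point shows 1.21 Å for O4-H6 and 1.37 Å for H6-C6 and 2.48 Å for C3-C2 at the transition state. The forecast of 1.15 Å for O4-H6 came out 0.06 Å too short, which counts as a hit. As for the bond to carbon, the forecast of 1.47 Å for H6-C6 came out 0.10 Å too long, which counts as a hit. In bond order, O4-H6 has made 52% of its change in bond order, H6-C6 has made 56% of its change in bond order, and C3-C2 has made 76% of its change in bond order. On average the three forming and breaking bonds stand at 61% of their change in bond order. On the position, the saddle point is late.

The answer: a barrier of 73.5 kcal/mol above the reactant at B3LYP-D3/TZVP; a late transition state.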